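`C=[C-][N+:3]1=[N:8][C:7]1=C`

Notes to self on a ring opening. Bond bookkeeping to start with: N3-C7 breaks, and that is the only bond the drawing removes. The whole step is `C=[C-][N+:3]1=[N:8][C:7]1=C>>C=C=[N:3][N:8]=[C:7]=C`.

Reading the reactant `C=[C-][N+:3]1=[N:8][C:7]1=C`: N3, N8 and C7 make a ring of three atoms. N3 carries the formal positive charge and is bonded to an exocyclic carbon with the formal negative charge, which in turn holds a terminal methylene end. C7 carries an exocyclic methylene group. N8 is bonded to both N3 and C7 and has no substituent outside the ring. Once the ring is open, N8 is the only link between N3 and C7, so the product `C=C=[N:3][N:8]=[C:7]=C` is an open chain with no formal charges drawn. At the saddle point the reacting atoms form a ring of three atoms.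

Questions I want answered for later. How high is the barrier for this opening? What does each of the other levels give when it is applied as a single point to the same set of optimised geometries, saddle point and both minima? How does the number move against the geometry's own level?

Convention for everything below: the level is B3LYP-D3(BJ)/def2-SVP in the gas phase and the energies are given in electronic energy, unless something else is named; a barrier is counted from the minimum at the reactant end of the path.

Barriers come next. As the calculation has it, on the geometries optimised at B3LYP-D3(BJ)/def2-SVP, the saddle point's and those of the minima on both sides, the barrier in electronic energy above the minimum at the reactant end of the path in the gas phase comes to 7.6 kcal/mol at B3LYP/def2-SVP, 6.8 kcal/mol at ωB97M-V/def2-TZVP and 7.8 kcal/mol at B3LYP-D3(BJ)/def2-SVP.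

Reaction energies, kept apart. To begin, the calculation gives a reaction energy of -38.4 kcal/mol in electronic energy between the minima at the two ends of the path at B3LYP-D3(BJ)/def2-SVP in the gas phase. Next it gives a reaction energy of -38.7 kcal/mol in electronic energy between the minima at the two ends of the path at B3LYP/def2-SVP//B3LYP-D3(BJ)/def2-SVP in the gas phase. Then it gives a reaction energy of -39.8 kcal/mol in electronic energy between the minima at the two ends of the path at ωB97M-V/def2-TZVP//B3LYP-D3(BJ)/def2-SVP in the gas phase.

Now the shifts in the barrier, same order of levels. According to the calculation, going from B3LYP-D3(BJ)/def2-SVP to B3LYP/def2-SVP//B3LYP-D3(BJ)/def2-SVP, in electronic energy in the gas phase, moves the barrier, counted from the minimum at the reactant end of the path, by 0.2 kcal/mol, which counts as about the same. For the other functional, going from B3LYP-D3(BJ)/def2-SVP to ωB97M-V/def2-TZVP//B3LYP-D3(BJ)/def2-SVP, in electronic energy in the gas phase, lowers the barrier, counted from the minimum at the reactant end of the path, by 1.1 kcal/mol.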